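What bonds change in this step, and how much does its barrier depend on the way it is computed?

Let us start with the groups on the reacting atoms, as they stand in the drawing: `c1ccc([C:1]#[N+:6][CH2-:5])cc1.C[C:7]#[C:8]c1ccoc1>>C[C:7]1=[C:8](c2ccoc2)[C:1](c2ccccc2)=[N:6][CH2:5]1`.

The step drawn here, read from left to right, is a 1,3-dipolar cycloaddition of a nitrile ylide to an alkyne.

In the ylide `c1ccc([C:1]#[N+:6][CH2-:5])cc1`, C1 bears a phenyl group and is the carbon of the carbon-nitrogen triple bond. N6, at the other end of that triple bond, carries the formal positive charge. N6 is also joined to C5, a methylene carbon with the formal negative charge. In the alkyne `C[C:7]#[C:8]c1ccoc1`, C7 and C8 are the two carbons of the triple bond. C7 bears a methyl group. C8 bears a furan ring, attached through a ring carbon that is not itself bonded to the ring oxygen.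

Two bonds form. C1-C8 joins the phenyl-bearing end of the ylide to the furan-bearing carbon of the alkyne, and C5-C7 joins the methylene end to the methyl-bearing carbon.

The product `C[C:7]1=[C:8](c2ccoc2)[C:1](c2ccccc2)=[N:6][CH2:5]1` holds a new five-membered ring. In this ring C8-C7 is a double bond, the carbon-nitrogen bond at the phenyl-bearing carbon is a double bond as well, and C5 is a methylene carbon with no formal charge, lying between N6 and C7.

Counted from the separated molecules: electronic energies, gas phase, geometries from B3LYP-D3(BJ)/def2-SVP throughout.

This step's barrier is 16.5 kcal/mol at B3LYP/def2-SVP and 7.1 kcal/mol at B3LYP-D3(BJ)/def2-SVP: it moves by -9.4 kcal/mol.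

Of its class 143 steps are computed alike: for them that move has a median of -6.3 kcal/mol, and eight of ten lie between -9.1 kcal/mol and -5.2 kcal/mol: this step lies under the lower end of that span.

The barrier at B3LYP-D3(BJ)/def2-SVP of a next step computed alike is estimated by its barrier at B3LYP/def2-SVP with the class's median added, give or take 2.8 kcal/mol: it held in eight of ten or more of these steps.

Left as it stands, this step's 16.5 kcal/mol at B3LYP/def2-SVP lies 9.4 kcal/mol from its barrier at B3LYP-D3(BJ)/def2-SVP; the sum with the median, 10.2 kcal/mol, is 3.1 kcal/mol off, outside the allowance.

This step is itself among the 143 steps counted.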